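Five atoms make up the ring in which the bonds change at the saddle point, and the reaction as drawn names them: `C[C:9](C)=[S+:2][O-:5].CC(C)(C)C[C:3]#[CH:8]>>CC(C)(C)C[C:3]1=[CH:8][O:5][S:2][C:9]1(C)C`. Taken in turn around that ring, they are C9, S2, O5, C8 and C3. C9, S2 and O5 belong to the sulfine `C[C:9](C)=[S+:2][O-:5]`, in which C9 bears two methyl groups and is double-bonded to S2. S2 is drawn with a formal positive charge, and O5, bonded to S2, with a formal negative charge. C3 and C8 belong to the terminal alkyne `[CH:8]#[C:3]CC(C)(C)C`, in which C8 carries a hydrogen and C3 carries a neopentyl group, that is, a methylene carbon bonded to a tert-butyl group. The product `CC(C)(C)C[C:3]1=[CH:8][O:5][S:2][C:9]1(C)C` is uncharged and contains a five-membered ring built from C3, C8, O5, S2 and C9.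

As drawn, from left to right, this step is a 1,3-dipolar cycloaddition of a sulfine (a thiocarbonyl oxide) to an alkyne.

The labels give the account of the step. C9 joins C3, and O5 joins C8, so the carbon end of the sulfine meets the alkyne carbon that bears the neopentyl group, and the oxygen end meets the alkyne carbon that bears hydrogen. The two bonds that form are C9-C3 and O5-C8. No bond breaks as drawn. C9-S2 drops to a single bond. C3-C8, a triple bond in the alkyne, stands as a double bond in the product. S2-O5 is drawn as a single bond on both sides, and the formal charges on S2 and O5 are absent from the product.

The groups at the reacting atoms stay where they are drawn. In the product, C9 keeps its two methyl groups and is bonded to S2 and C3, so it carries no hydrogen. C3 keeps the neopentyl group, whose methylene carbon stands next to the ring, and C8 keeps its hydrogen and is now bonded to O5. S2 and O5 carry no group of their own, and each has only its two ring neighbours.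

A bond's progress is the share made of its change in Wiberg bond order from end to end of the path; the energies, electronic, in the gas phase, at B3LYP-D3(BJ)/def2-SVP, count from the complex of the two partners. 23.0 kcal/mol is the barrier, -46.1 kcal/mol the reaction energy. The saddle point in numbers: C9-C3 2.31 Å (bond order 0.31) and O5-C8 2.05 Å (bond order 0.35). On the mean the two forming bonds have come 32% of their way at the saddle point; the 405 steps of its class computed alike show a median of 30%, eight of ten between 28% and 31%: this step lies at the upper edge of that span, within a point of its end. Up to a reaction energy of -57.5 kcal/mol, their median, these steps make up the more downhill half, with saddle points at a median of 29%; the other half at 30%: within a point of each other: in this class the two halves do not part; this step is of the less downhill half. Beside two other classes computed alike, from the most downhill on, each with its median reaction energy and the median of how far the bonds have come at its saddle points: this step's own class, 405 steps: -57.5 kcal/mol, 30%; 90 steps of the kind a Wolff rearrangement: -23.2 kcal/mol, 40%; 42 steps of the kind a Chugaev elimination: +2.6 kcal/mol, 45%. In this step's class the bonds have come within 2 points of the class's median in eight of ten or more of the steps: so much to allow for on a next step of the class. A basis as small as def2-SVP describes oxidised sulfur poorly. On the same geometries the more reliable ωB97M-V/def2-TZVP gives this step a barrier of 30.3 kcal/mol and a reaction energy of -37.4 kcal/mol. At ωB97M-V/def2-TZVP the median reaction energy for this step's class would be about -50 kcal/mol in place of -57.5 kcal/mol. At ωB97M-V/def2-TZVP the median reaction energy for the Wolff rearrangement would be about -33 kcal/mol in place of -23.2 kcal/mol.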